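Today you have one starting structure and two ways to take it apart. Look at the four-membered ring in `CC[C@@]1(c2ccc(C(C)=O)cc2)CC(=O)O1`: it has three carbons and one oxygen, and each path breaks a pair of opposite ring bonds. Now put labels on the atoms: `CC[C@@:5]1(c2ccc(C(C)=O)cc2)[CH2:1][C:4](=O)[O:6]1`. C5 carries the ethyl group and the benzene ring, C1 is the methylene carbon, C4 is the carbonyl carbon and O6 is the ring oxygen. The acetyl group on the benzene ring stands outside both sets of changing bonds.

On the loss of carbon dioxide path, C1-C4 breaks and C5-O6 breaks, and C1-C5 rises to a double bond and O6-C4 rises to a double bond: `CC[C@@:5]1(c2ccc(C(C)=O)cc2)[CH2:1][C:4](=O)[O:6]1>>CC[C:5](c1ccc(C(C)=O)cc1)=[CH2:1].O=[C:4]=[O:6]`. This leaves the alkene `[CH2:1]=[C:5](CC)c1ccc(C(C)=O)cc1` beside carbon dioxide, `O=[C:4]=[O:6]`. On the loss of a ketene path, C1-C5 breaks and O6-C4 breaks, and C1-C4 rises to a double bond and C5-O6 rises to a double bond: `CC[C@:5]1(c2ccc(C(C)=O)cc2)[CH2:1][C:4](=O)[O:6]1>>CC[C:5](c1ccc(C(C)=O)cc1)=[O:6].O=[C:4]=[CH2:1]`. This leaves the ketone `CCC(=O)c1ccc(C(C)=O)cc1` beside the ketene `C=C=O`. Notice the swap: the pair that breaks on one path is the pair that gains double-bond character on the other. The reactants drawn for the two paths are mirror images, but either enantiomer can take either path.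

One term before you go on: by bond order is meant the Wiberg bond order in the IAO basis, by charge the IAO charge, at B3LYP-D3(BJ)/def2-SVP. What is open, then? How far has each breaking bond come at each transition state? How high is each barrier? And how is charge spread over the ring atoms at the two saddle points?

Take the alkene route, where the optimised structure shows C1-C4 at 1.70 Å and C5-O6 at 2.28 Å at the transition state of the loss of carbon dioxide path. Which of these two bonds has moved on further? At the transition state of the loss of carbon dioxide path, C5-O6 is further along than C1-C4. Now take the ketene route, where the saddle point shows C1-C5 at 2.43 Å and O6-C4 at 1.61 Å at the transition state of the loss of a ketene path. Which of this pair has moved on less? At the transition state of the loss of a ketene path, O6-C4 is less advanced than C1-C5. And where does each saddle point lie between its reactant and its products? The transition state is central in both paths.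

A word on how the energies are counted: the level is ωB97M-V/def2-TZVP//B3LYP-D3(BJ)/def2-SVP in the gas phase and the energies are given in electronic energy, unless something else is named; a barrier is counted from the reactant at its lowest located minimum. How high are the two barriers, then? In the calculation, from the loss of carbon dioxide path to the loss of a ketene path the barrier in electronic energy above the reactant at its lowest located minimum at ωB97M-V/def2-TZVP//B3LYP-D3(BJ)/def2-SVP in the gas phase goes up by 15.7 kcal/mol, from 39.6 kcal/mol to 55.3 kcal/mol. The loss of carbon dioxide path is favoured over the loss of a ketene path, of the paths computed. What about the two product sides? The reaction energy in electronic energy between the separate, relaxed molecules of the two sides at ωB97M-V/def2-TZVP//B3LYP-D3(BJ)/def2-SVP in the gas phase on the loss of a ketene path, 27.9 kcal/mol, is higher than that on the loss of carbon dioxide path, -6.1 kcal/mol.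

Now go round the ring atoms at the two saddle points, one at a time. Begin with the methylene carbon: the charge on C1 at the transition state of the loss of carbon dioxide path, -0.36 e, is more positive than that at the transition state of the loss of a ketene path, -0.45 e. What about the ring oxygen? The charge on O6 at the transition state of the loss of a ketene path, -0.38 e, is more positive than that at the transition state of the loss of carbon dioxide path, -0.54 e. And the carbonyl carbon? The charge on C4 at the transition state of the loss of carbon dioxide path, 0.55 e, is more positive than that at the transition state of the loss of a ketene path, 0.45 e. That leaves the ring carbon with the ethyl group and the benzene ring: the charge on C5 at the transition state of the loss of carbon dioxide path, 0.24 e, is more negative than that at the transition state of the loss of a ketene path, 0.35 e. Does the barrier go along with the charge on C5 at the transition state?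

In this pair the lower barrier in electronic energy above the reactant at its lowest located minimum at ωB97M-V/def2-TZVP//B3LYP-D3(BJ)/def2-SVP in the gas phase goes with the less positive charge on C5 at the transition state.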